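`Clc1ccccc1[N:5]=[N+:3]=[N-:1].C[C:8]1=[CH:4]C1`

How high is the barrier of this azide and alkene step, and what margin do I keep on a further reaction of its class?

The ring of atoms in which the bonds change has five members at the saddle point: N1, N3, N5, C8 and C4. Let us read them off the reaction as drawn, `Clc1ccccc1[N:5]=[N+:3]=[N-:1].C[C:8]1=[CH:4]C1>>C[C@:8]12C[C@H:4]1[N:1]=[N:3][N:5]2c1ccccc1Cl`. The step drawn here, read from left to right, is a 1,3-dipolar cycloaddition of an azide to an alkene.

The azide is `Clc1ccccc1[N:5]=[N+:3]=[N-:1]`. Its three nitrogens form an open chain. N5 is bonded to a benzene ring, N3 stands in the middle with a formal positive charge, and N1 is the terminal atom, with a formal negative charge and no further substituent. The benzene ring carries a chlorine on the carbon next to the one bonded to N5. The alkene is `C[C:8]1=[CH:4]C1`, a cyclopropene. Its double bond joins C8 and C4, and a methylene carbon bridges these two atoms to complete a three-membered ring. C8 carries a methyl group, and C4 carries one hydrogen.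

Two bonds form: N5-C8 joins the nitrogen bearing the aryl ring to the carbon bearing the methyl group, and N1-C4 joins the terminal nitrogen to the carbon bearing the hydrogen. No bond breaks as drawn. C8-C4 drops to a single bond, and N5-N3 drops to a single bond. N1-N3 is drawn as a double bond on both sides of the arrow.

The product, `C[C@:8]12C[C@H:4]1[N:1]=[N:3][N:5]2c1ccccc1Cl`, holds a new ring of three nitrogens and two carbons, and this ring shares C8-C4 with the three-membered ring. C8 now bears the methyl group and N5, C4 bears its hydrogen and N1, and N5 bears the chlorinated aryl ring and two ring neighbours. The formal charges of the azide are absent from this structure.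

B3LYP-D3(BJ)/def2-SVP, gas phase, for energies, geometries and harmonic frequencies alike; in this class two molecules meet at the saddle point, and both barriers count from the separated molecules. Zero-point energy is what a molecule's vibrations keep at absolute zero; a barrier takes in its change from starting point to saddle point. 7.9 kcal/mol in electronic energy, 8.8 kcal/mol with zero-point energy: a correction of +0.9 kcal/mol. 470 reactions of the class are counted: their median correction is +1.1 kcal/mol, and four of five run from +0.9 kcal/mol to +1.4 kcal/mol. Adding 1.1 kcal/mol to the electronic barrier of each of these reactions gave the one with zero-point energy to within 0.3 kcal/mol in at least four cases in five: the margin to keep. This reaction's own sum, 9.0 kcal/mol, misses the computed 8.8 kcal/mol by 0.2 kcal/mol: inside the margin.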